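`[CH:2]#[N+:9][NH-:5].C[C:6](C)=[CH:4]C=O`

Two methyl groups sit on C6 and a formyl group sits on C4 in the reaction `[CH:2]#[N+:9][NH-:5].C[C:6](C)=[CH:4]C=O>>C[C:6]1(C)[CH:2]=[N:9][NH:5][C@H:4]1C=O`, while C2 and N5 each carry one hydrogen and N9 carries none. As drawn, from left to right, this step is a 1,3-dipolar cycloaddition of a nitrile imine to an alkene.

One molecule is an open chain of three atoms, C2, N9 and N5, with a hydrogen at each end and nothing on the central nitrogen. A triple bond joins C2 to N9, and a single bond joins N9 to N5. Its formal charges stand on the two nitrogens, plus on N9 and minus on N5, and the molecule as a whole is neutral. The other molecule is an unsaturated aldehyde with a double bond between C6 and C4. C6 carries no hydrogen, and its two remaining bonds go to the methyl groups. C4 carries one hydrogen and is bonded directly to the carbon of the formyl group. That group's own bonds stand outside the list of changes.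

Two bonds form. C2-C6 joins the carbon end of the chain to the carbon with the two methyl groups, and N5-C4 joins the nitrogen end to the carbon with the formyl group. C6-C4 drops to a single bond. C2-N9 is drawn as a triple bond in the reactant and as a double bond in the product. At the saddle point the reacting atoms form a ring of five atoms, and the carbonyl of the formyl group is s-cis to the reacting C6-C4 double bond.

The product is a neutral ring of five atoms with no formal charge left on either nitrogen. In it, C6 is a ring carbon with two methyl groups, C2 bears its hydrogen, N5 bears its hydrogen, and C4 bears a hydrogen and the formyl group, with its configuration drawn as a defined stereocentre.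

Counted from the separated molecules; in this class two molecules meet at the saddle point; all at B3LYP-D3(BJ)/def2-SVP, geometries and harmonic frequencies too, as ideal gases at 298.15 K and 1 atm each. Added here are the changes in zero-point energy and thermal enthalpy and the entropy term, which is minus the temperature times the change in entropy. 2.7 kcal/mol in electronic energy, 16.5 kcal/mol in free energy: a correction of +13.8 kcal/mol. Two molecules become one unit at the saddle point, so free motion turns into vibration: the entropy term alone comes to +13.0 kcal/mol. Over 176 counted reactions of the class: a median of +13.2 kcal/mol, +12.5 kcal/mol to +14.3 kcal/mol for four in five; here it lies inside that range. A margin of 1.1 kcal/mol around the electronic barrier plus 13.2 kcal/mol took in at least four in five of these reactions: keep it for a further reaction. For this reaction the sum is 15.9 kcal/mol, the computed barrier 16.5 kcal/mol: a gap of 0.6 kcal/mol, inside the margin.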